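Take a forecaster handed the structures, the bonds that change, the level and the medium, and kept away from every number of the calculation. It could see atoms and connections; it could see no energy, no length and no bond order. The step as drawn is `C/[N:9]=[CH:5]/[CH:2]=[CH:8]\[CH3:3]>>C[NH:9]/[CH:5]=[CH:2]\[CH:8]=[CH2:3]`. The step drawn here, read from left to right, is a [1,5] sigmatropic shift of hydrogen from a methyl group, cis to the imine carbon and facing the lone pair of nitrogen, to the nitrogen of a 1-azadiene, giving a dienamine.

Read the drawing from the methyl end. C3 is the methyl carbon and carries H3. C3 is joined to C8, C8 is double-bonded to C2, C2 is joined to C5, C5 is double-bonded to N9, and N9 bears the other methyl group. On the product side the former H3 is bonded to N9. H3-C3 breaks and H3-N9 forms. C3-C8 and C2-C5 each rise to a double bond, while C8-C2 and C5-N9 each drop to a single bond. The reactant is an imine with a carbon-carbon double bond attached, and the product is a dienamine with a hydrogen on nitrogen.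

The forecaster reasoned that the two ends of the chain must be brought close in a framework only loosely preorganized. It thought the hydrogen in transit, part bonded to each end, would add to the cost. It expected nitrogen to ease the barrier somewhat, since nitrogen should be a better hydrogen acceptor with its lone pair already pointing at the incoming atom. The methyl group on N9 should make that nitrogen more basic, the forecaster argued. Against that, the forecaster judged that turning an imine into an enamine would cost energy, so the transition state should lie past the midpoint toward the product. From all this the forecaster guessed a figure for the barrier. It pictured the breaking H3-C3 bond stretched and the forming H3-N9 bond already rather short, and it concluded that the transition state would be late rather than central.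

Now the calculation. The setting, unless another is named: electronic energy, ωB97M-V/def2-TZVP//B3LYP-D3(BJ)/def2-SVP, the gas phase, with a barrier measured from the reactant at its lowest located minimum. The structure at the top of the climb carries a single imaginary frequency of 1788i cm-1, and the path runs in one stage. A chemist thinks of the solvent next: at B3LYP-D3(BJ)/def2-SVP, in electronic energy, the SMD (solvation model based on density) continuum model of acetonitrile in place of the gas phase moves the barrier, counted from the reactant at its lowest located minimum, by 0.0 kcal/mol: the two values count as about the same. Toluene is the other medium to try: at B3LYP-D3(BJ)/def2-SVP, in electronic energy, the SMD (solvation model based on density) continuum model of toluene in place of the gas phase moves the barrier, counted from the reactant at its lowest located minimum, by 0.1 kcal/mol: the two values count as about the same. How high is the climb itself? In the calculation, level after level on the same structures (the saddle point and the minima on both sides, from B3LYP-D3(BJ)/def2-SVP), the barrier in electronic energy above the reactant at its lowest located minimum in the gas phase reads 26.0 kcal/mol at B3LYP-D3(BJ)/def2-SVP, 27.3 kcal/mol at B3LYP-D3(BJ)/def2-TZVP, 28.3 kcal/mol at M06-2X/6-311+G(d,p), 25.0 kcal/mol at PBE0-D3(BJ)/def2-TZVP and 29.4 kcal/mol at ωB97M-V/def2-TZVP. The blind forecast of 32.0 kcal/mol for the barrier in electronic energy above the reactant at its lowest located minimum at ωB97M-V/def2-TZVP//B3LYP-D3(BJ)/def2-SVP in the gas phase lies 2.6 kcal/mol over the calculated value. For the whole step the calculation has a 2.4 kcal/mol reaction energy in electronic energy between the reactant and the product, each at its lowest located minimum at ωB97M-V/def2-TZVP//B3LYP-D3(BJ)/def2-SVP in the gas phase.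

Next come the two bonds to hydrogen. The bond that breaks opens the path with H3-C3 measuring 1.10 Å at the reactant end of the path, and the transition state has H3-C3 measuring 1.40 Å at the transition state. The forecast of 1.40 Å for H3-C3 is exactly the calculated value and counts as a hit. For the bond that forms, the path closes with H3-N9 measuring 1.02 Å at the product end of the path, and the transition state has H3-N9 measuring 1.32 Å at the transition state. The forecast of 1.30 Å for H3-N9 is 0.02 Å shorter than the calculated value and counts as a hit.

By bond order is meant the Wiberg bond order in the IAO basis, by charge the IAO charge, at B3LYP-D3(BJ)/def2-SVP. How far have the bonds come at the saddle point? The transition state carries an H3-N9 bond order of 0.45 at the transition state and an H3-C3 bond order of 0.44. Along the chain it shows a C3-C8 bond order of 1.35 and a C2-C5 bond order of 1.33. The remaining two chain bonds stand with a C8-C2 bond order of 1.50 and a C5-N9 bond order of 1.55. H3-N9 has made 49% of its change in bond order, and H3-C3 has made 53% of its change in bond order. H3-C3 and H3-N9 are about equally far along at the transition state, with a synchronicity of 0.96 at the transition state. On average the two forming and breaking bonds stand at 51% of their change in bond order at the transition state. As to the look of the transition state, the blind forecast that the transition state would be late does not hold: this is a central transition state.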